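In `[CH2:3]=[CH:5][CH:6]=[CH2:9].C[C:4](C)=[CH:7]C=O>>C[C:4]1(C)[CH2:3][CH:5]=[CH:6][CH2:9][C@@H:7]1C=O`, the bonds that have to be made are C3-C4 and C9-C7, and no bond has to be broken outright. C3-C5, C6-C9 and C4-C7 each drop to a single bond, and C5-C6 rises to a double bond. A ring of six carbons closes, with two methyl groups on C4 and a formyl group on C7. The step drawn here, read from left to right, is a Diels-Alder reaction. The transition state in the calculation is exo, with the formyl group s-cis to the C4-C7 double bond, and its reacting atoms form a ring of six.

How high is the saddle point of this step? A sceptic asks at once what the word barrier is taken to mean: which energy, counted from where, at which level? The setting, unless another is named: electronic energy, ωB97M-V/def2-TZVP//B3LYP-D3(BJ)/def2-SVP, the gas phase, with a barrier measured from the separated molecules. On that footing the calculation places the step at a 21.7 kcal/mol barrier above the separated molecules, in electronic energy at ωB97M-V/def2-TZVP//B3LYP-D3(BJ)/def2-SVP in the gas phase.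

What happens to that number once the nuclei are allowed to vibrate? The step then carries a 23.9 kcal/mol barrier above the separated molecules, in electronic energy with zero-point energy at ωB97M-V/def2-TZVP//B3LYP-D3(BJ)/def2-SVP in the gas phase. And once thermal terms enter? Next comes a 22.7 kcal/mol barrier above the separated molecules, in enthalpy at ωB97M-V/def2-TZVP//B3LYP-D3(BJ)/def2-SVP in the gas phase.

The free energy of activation is the difference in free energy between the transition state and the reactants at a given temperature and standard state. For this step the computed value is a 37.1 kcal/mol barrier above the separated molecules, in free energy (harmonic, 1 atm) at ωB97M-V/def2-TZVP//B3LYP-D3(BJ)/def2-SVP in the gas phase. On the geometry's own level, going from electronic energy to free energy (harmonic, 1 atm) at B3LYP-D3(BJ)/def2-SVP in the gas phase raises the barrier, counted from the separated molecules, by 15.4 kcal/mol. What does the treatment of the low modes do? The answer here is a 37.4 kcal/mol barrier above the separated molecules, in free energy (low modes after Grimme, 1 atm) at ωB97M-V/def2-TZVP//B3LYP-D3(BJ)/def2-SVP in the gas phase. And the standard state? Its change gives a 35.2 kcal/mol barrier above the separated molecules, in free energy (harmonic, 1 M) at ωB97M-V/def2-TZVP//B3LYP-D3(BJ)/def2-SVP in the gas phase. With both changes in place, the step shows a 35.5 kcal/mol barrier above the separated molecules, in free energy (low modes after Grimme, 1 M) at ωB97M-V/def2-TZVP//B3LYP-D3(BJ)/def2-SVP in the gas phase.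

One question remains open: what do other levels make of the very same structures? With the saddle point and the minima on both sides kept as optimised at B3LYP-D3(BJ)/def2-SVP, the barrier in electronic energy above the separated molecules in the gas phase comes to 16.1 kcal/mol at B3LYP-D3(BJ)/def2-SVP, 15.4 kcal/mol at B3LYP-D3(BJ)/6-31G(d), 14.3 kcal/mol at PBE0-D3(BJ)/def2-SVP, 21.2 kcal/mol at ωB97X-D/6-311+G(d,p) and 21.7 kcal/mol at ωB97M-V/def2-TZVP. Each can be set against the geometry's own level in turn. Going from B3LYP-D3(BJ)/def2-SVP to B3LYP-D3(BJ)/6-31G(d)//B3LYP-D3(BJ)/def2-SVP, in electronic energy in the gas phase, moves the barrier, counted from the separated molecules, by 0.7 kcal/mol: the two values count as about the same. Going from B3LYP-D3(BJ)/def2-SVP to PBE0-D3(BJ)/def2-SVP//B3LYP-D3(BJ)/def2-SVP, in electronic energy in the gas phase, lowers the barrier, counted from the separated molecules, by 1.8 kcal/mol. Going from B3LYP-D3(BJ)/def2-SVP to ωB97X-D/6-311+G(d,p)//B3LYP-D3(BJ)/def2-SVP, in electronic energy in the gas phase, raises the barrier, counted from the separated molecules, by 5.1 kcal/mol.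

Where does the step lead? The path ends with a reaction energy of -30.4 kcal/mol between the minima at the two ends of the path, in electronic energy at B3LYP-D3(BJ)/def2-SVP in the gas phase. The same path shows a reaction energy of -35.4 kcal/mol between the minima at the two ends of the path, in electronic energy at ωB97M-V/def2-TZVP//B3LYP-D3(BJ)/def2-SVP in the gas phase.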